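`O=[S:3]1(=O)[CH2:8][CH:6]=[CH:5][C:7](c2cccnc2)=[CH:4][CH2:10]1`

Start with what the drawing guarantees. The sulfur S3 carries two oxygens and sits in a seven-membered ring. Its ring neighbours are two methylene groups, C8 and C10. C8 is attached to the alkene carbon C6, and C10 to the alkene carbon C4. A pyridine ring stands on C7, which lies between C4 and C5. The reaction as drawn is `O=[S:3]1(=O)[CH2:8][CH:6]=[CH:5][C:7](c2cccnc2)=[CH:4][CH2:10]1>>O=[S:3]=O.c1cncc(/[C:7](=[CH:5]/[CH:6]=[CH2:8])[CH:4]=[CH2:10])c1`. The step drawn here, read from left to right, is a cheletropic loss of sulfur dioxide from a 2,7-dihydrothiepine 1,1-dioxide to a hexa-1,3,5-triene whose middle double bond is cis along the chain. Which bonds must go? C8-S3 and C10-S3 break.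

What should the height of the barrier depend on? The forecaster reasoned that the flexible ring could take up the twist of the two ends at low cost. It reasoned that the saddle point would already enjoy part of the triene conjugation. The pyridine ring was expected to extend that conjugation and to ease both the barrier and the reaction energy slightly. Two primary carbons on sulfur should add no radical or cationic help. And the balance of the step? The forecaster judged that two carbon-sulfur bonds would be traded for one additional pi bond and for the sulfur-oxygen bonding of the free dioxide. It expected the step to cost energy in electronic energy alone.

What has to be fixed before any number can mean something? Barriers are counted from the reactant at its lowest located minimum; unless something else is named they are given in electronic energy, in the gas phase, at ωB97M-V/def2-TZVP//B3LYP-D3(BJ)/def2-SVP. How high is the saddle point? The calculation finds a barrier of 37.2 kcal/mol in electronic energy above the reactant at its lowest located minimum at ωB97M-V/def2-TZVP//B3LYP-D3(BJ)/def2-SVP in the gas phase. The blind forecast of 27.0 kcal/mol for the barrier in electronic energy above the reactant at its lowest located minimum at ωB97M-V/def2-TZVP//B3LYP-D3(BJ)/def2-SVP in the gas phase lies 10.2 kcal/mol under the calculated value.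

How much of that number depends on the method? Keeping the structures of the saddle point and of the minima on both sides as B3LYP-D3(BJ)/def2-SVP gave them, the barrier in electronic energy above the reactant at its lowest located minimum in the gas phase is 20.1 kcal/mol at B3LYP-D3(BJ)/def2-SVP, 25.1 kcal/mol at B3LYP-D3(BJ)/def2-TZVP, 34.4 kcal/mol at M06-2X/def2-TZVP, 30.6 kcal/mol at ωB97X-D/def2-SVP and 37.2 kcal/mol at ωB97M-V/def2-TZVP. What does a change of basis set do with the functional kept? Going from B3LYP-D3(BJ)/def2-SVP to B3LYP-D3(BJ)/def2-TZVP//B3LYP-D3(BJ)/def2-SVP, in electronic energy in the gas phase, raises the barrier, counted from the reactant at its lowest located minimum, by 5.0 kcal/mol. And a change of functional with the basis set kept? Going from B3LYP-D3(BJ)/def2-SVP to ωB97X-D/def2-SVP//B3LYP-D3(BJ)/def2-SVP, in electronic energy in the gas phase, raises the barrier, counted from the reactant at its lowest located minimum, by 10.5 kcal/mol. And a change of both? Going from B3LYP-D3(BJ)/def2-SVP to M06-2X/def2-TZVP//B3LYP-D3(BJ)/def2-SVP, in electronic energy in the gas phase, raises the barrier, counted from the reactant at its lowest located minimum, by 14.3 kcal/mol.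

What does a surrounding continuum do to the barrier? Going from the gas phase to a conductor-like polarizable continuum model of acetonitrile at B3LYP-D3(BJ)/def2-SVP, in electronic energy, raises the barrier, counted from the reactant at its lowest located minimum, by 1.2 kcal/mol, and going from the gas phase to the SMD (solvation model based on density) continuum model of acetonitrile at B3LYP-D3(BJ)/def2-SVP, in electronic energy, raises the barrier, counted from the reactant at its lowest located minimum, by 1.3 kcal/mol. For the second solvent, going from the gas phase to a conductor-like polarizable continuum model of toluene at B3LYP-D3(BJ)/def2-SVP, in electronic energy, moves the barrier, counted from the reactant at its lowest located minimum, by 0.7 kcal/mol, which counts as about the same, and going from the gas phase to the SMD (solvation model based on density) continuum model of toluene at B3LYP-D3(BJ)/def2-SVP, in electronic energy, moves the barrier, counted from the reactant at its lowest located minimum, by 0.6 kcal/mol, which counts as about the same.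

Where does the step lead? The step has a reaction energy of 23.7 kcal/mol in electronic energy between the minima at the two ends of the path at ωB97M-V/def2-TZVP//B3LYP-D3(BJ)/def2-SVP in the gas phase. It has a reaction energy of 12.9 kcal/mol in electronic energy between the minima at the two ends of the path at B3LYP-D3(BJ)/def2-SVP in the gas phase. The products give a reaction energy of 21.4 kcal/mol in electronic energy between the separate, relaxed molecules of the two sides at ωB97M-V/def2-TZVP//B3LYP-D3(BJ)/def2-SVP in the gas phase. The blind forecast of 7.0 kcal/mol for the reaction energy in electronic energy between the separate, relaxed molecules of the two sides at ωB97M-V/def2-TZVP//B3LYP-D3(BJ)/def2-SVP in the gas phase lies 14.4 kcal/mol under the calculated value.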